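In `[CH:2]#[N+:5][NH-:1]` no substituent sits on the three-atom chain: the terminal carbon C2 bears one hydrogen, the terminal nitrogen N1 bears one hydrogen, and the central nitrogen N5 bears none. As drawn, N5 carries the formal positive charge and N1 the formal negative charge, and C2 is joined to N5 by a triple bond. In `CC/[CH:4]=[CH:8]\C` the double bond joins C4 and C8. C4 bears one hydrogen and an ethyl group, C8 bears one hydrogen and a methyl group, and the two alkyl groups stand cis across C4-C8. The reaction as drawn is `[CH:2]#[N+:5][NH-:1].CC/[CH:4]=[CH:8]\C>>CC[C@H:4]1[CH:2]=[N:5][NH:1][C@H:8]1C`. As drawn, from left to right, this step is a 1,3-dipolar cycloaddition of a nitrile imine to an alkene. The carbon end of the chain, C2, is joined to C4, the carbon with the ethyl group, and the nitrogen end, N1, is joined to C8, the carbon with the methyl group. So two bonds form, C2-C4 and N1-C8. C2-N5 drops to a double bond, and C4-C8 drops to a single bond. N5-N1 is drawn as a single bond on both sides of the reaction. No drawn bond breaks, and each of C2, N1, C4 and C8 keeps its hydrogen. The product is a neutral five-membered ring of C2, C4, C8, N1 and N5, with no formal charge left on either nitrogen. Its new stereocentres are C4 and C8, and the ethyl and methyl groups stand cis on the ring.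

Counted from the separated molecules: electronic energies, gas phase, geometries from B3LYP-D3(BJ)/def2-SVP throughout. 10.9 kcal/mol at M06-2X/def2-TZVP, 9.7 kcal/mol at ωB97M-V/def2-TZVP: this step's barrier moves by -1.2 kcal/mol between the two. The class's own record, 173 steps computed alike: a median move of -1.2 kcal/mol, eight of ten from -1.7 kcal/mol to -0.7 kcal/mol: this step lies inside that span. In eight of ten or more of these steps the class's median, added to the barrier at M06-2X/def2-TZVP, gave the barrier at ωB97M-V/def2-TZVP to within 0.5 kcal/mol: on a next step of the class computed alike allow for that much. Tried on this step: 9.7 kcal/mol expected, 9.7 kcal/mol found at ωB97M-V/def2-TZVP: off by 0.0 kcal/mol, inside the allowance.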